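Start with the drawing: `Fc1ccc([C:5]#[N+:4][CH2-:1])cc1.C[C:8]#[C:9]CC#N>>C[C:8]1=[C:9](CC#N)[C:5](c2ccc(F)cc2)=[N:4][CH2:1]1`. What sits on the reacting atoms? C5 carries a fluorophenyl ring, N4 holds the formal positive charge, and C1 is a methylene end with the formal negative charge. On the alkyne, C8 bears a methyl group and C9 a methylene that carries the cyano group. Two bonds must form, C5-C9 and C1-C8. C9-C8 and N4-C5 are each drawn triple on the left and double on the right. The product holds a five-membered ring. The step drawn here, read from left to right, is a 1,3-dipolar cycloaddition of a nitrile ylide to an alkyne.

Now, what do you mean when you say the barrier of this step? How high is it, where do you start counting, and what happens to the number when the level of theory changes?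

Let us fix a convention before any energy: what follows is electronic energy at ωB97M-V/def2-TZVP on geometries from B3LYP-D3(BJ)/def2-SVP in the gas phase, with each barrier counted from the separated molecules, wherever nothing else is named. The climb to the saddle point comes out as an 8.7 kcal/mol barrier at ωB97M-V/def2-TZVP//B3LYP-D3(BJ)/def2-SVP in the gas phase, in electronic energy, above the separated molecules.

Where does that count start? Two partners offer two starting points: the separated molecules, or the complex that they form. The second count gives a 14.9 kcal/mol barrier at ωB97M-V/def2-TZVP//B3LYP-D3(BJ)/def2-SVP in the gas phase, in electronic energy, above the complex of the two partners. How far apart do the two zeros lie at the level of the geometries? Counted from the complex of the two partners the barrier in electronic energy at B3LYP-D3(BJ)/def2-SVP in the gas phase is 7.9 kcal/mol higher than counted from the separated molecules. The depth of the complex is no sharp number here: in a double-zeta basis close partners borrow each other's basis functions, and that lowers both the complex and the transition state by a few kcal/mol against the separated molecules.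

Now hold the geometries still and change only the level. What does each one give? The barrier in electronic energy above the separated molecules in the gas phase, always with the saddle point and the minima on both sides as optimised at B3LYP-D3(BJ)/def2-SVP, comes to 5.4 kcal/mol at B3LYP-D3(BJ)/def2-SVP, 11.9 kcal/mol at B3LYP/6-31G(d), 7.3 kcal/mol at B3LYP-D3(BJ)/def2-TZVP, 8.2 kcal/mol at ωB97X-D/def2-SVP and 8.7 kcal/mol at ωB97M-V/def2-TZVP. How far does each move from the reference? Take them one at a time. With B3LYP-D3(BJ)/def2-SVP as the reference, B3LYP-D3(BJ)/def2-TZVP//B3LYP-D3(BJ)/def2-SVP gives a barrier, counted from the separated molecules, that is 1.9 kcal/mol higher, in electronic energy in the gas phase. Next, with B3LYP-D3(BJ)/def2-SVP as the reference, ωB97X-D/def2-SVP//B3LYP-D3(BJ)/def2-SVP gives a barrier, counted from the separated molecules, that is 2.8 kcal/mol higher, in electronic energy in the gas phase. Then, with B3LYP-D3(BJ)/def2-SVP as the reference, B3LYP/6-31G(d)//B3LYP-D3(BJ)/def2-SVP gives a barrier, counted from the separated molecules, that is 6.5 kcal/mol higher, in electronic energy in the gas phase.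

Last, wrap the structures in a continuum. Take one solvent with two models. Going from the gas phase to a conductor-like polarizable continuum model of acetonitrile at B3LYP-D3(BJ)/def2-SVP, in electronic energy, raises the barrier, counted from the separated molecules, by 2.9 kcal/mol. Going from the gas phase to the SMD (solvation model based on density) continuum model of acetonitrile at B3LYP-D3(BJ)/def2-SVP, in electronic energy, raises the barrier, counted from the separated molecules, by 3.6 kcal/mol. Now the other solvent, again with two models. Going from the gas phase to a conductor-like polarizable continuum model of toluene at B3LYP-D3(BJ)/def2-SVP, in electronic energy, raises the barrier, counted from the separated molecules, by 1.6 kcal/mol. Going from the gas phase to the SMD (solvation model based on density) continuum model of toluene at B3LYP-D3(BJ)/def2-SVP, in electronic energy, raises the barrier, counted from the separated molecules, by 2.7 kcal/mol.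

And where does the step lead? The path has a reaction energy of -84.0 kcal/mol at B3LYP-D3(BJ)/def2-SVP in the gas phase, in electronic energy, between the minima at the two ends of the path. The step shows a reaction energy of -89.4 kcal/mol at ωB97M-V/def2-TZVP//B3LYP-D3(BJ)/def2-SVP in the gas phase, in electronic energy, between the minima at the two ends of the path.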